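The forecaster saw the drawn structures, the bonds that change, the level and the medium. It saw no energy, no length and no bond order of the calculation. The step as drawn is `C[N-:8][N+:3]#[C:4]C(F)(F)F.CC[C:5](C(=O)OC)=[CH2:9]>>CC[C@@:5]1(C(=O)OC)[N:8](C)[N:3]=[C:4](C(F)(F)F)[CH2:9]1`. The step drawn here, read from left to right, is a 1,3-dipolar cycloaddition of a nitrile imine to an alkene. Here partner A is `C[N-:8][N+:3]#[C:4]C(F)(F)F`, which bears N3, C4 and N8, and partner B is `[CH2:9]=[C:5](CC)C(=O)OC`, which bears C5 and C9.

In partner A the chain runs from N8, which carries a methyl group and the formal negative charge, to N3, which carries the formal positive charge, and on to C4, which carries the trifluoromethyl group. N3 and C4 are joined by a triple bond as drawn. In partner B, C5 and C9 share the double bond; C9 is a methylene end, and C5 bears an ethyl group and an ester group. Two bonds form, C4-C9 and N8-C5, and the atoms C5, N8, N3, C4 and C9 close a ring of five in the product. C9-C5 drops to a single bond, and C4-N3 is drawn as a double bond in the product. There C5 is bonded to N8, C9, the ethyl group and the ester group.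

The forecaster reasoned that C5 would become quaternary with both the ester and the ethyl group on it. It expected N8-C5 to stay behind C4-C9 at the transition state for that reason. Both forming bonds were expected to be long at that point, with C4-C9 the shorter of the two. The forecaster thought that the trifluoromethyl group should lower the empty orbital of partner A and that the ester group should lower that of partner B. The forecaster concluded that the step should be fast but should still have a barrier. With long forming bonds and a new ring far from its final shape, the transition state was expected to be early.

At the transition state the reacting atoms form a ring of five atoms, and the geometry is s-trans, with the oxygen of the non-reacting carbonyl group on the side of its bond to C5 away from the double bond C9-C5. The optimised structure has C4-C9 measuring 2.32 Å at the transition state. The forecast of 2.20 Å for C4-C9 came out 0.12 Å too short, which counts as a hit. For the second forming bond the calculation has N8-C5 measuring 2.58 Å. The forecast of 2.50 Å for N8-C5 came out 0.08 Å too short, which counts as a hit. For comparison, the finished ring has C4-C9 measuring 1.51 Å at the product end of the path and N8-C5 measuring 1.50 Å.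

Lengths alone leave open how much bonding has developed, and bond orders address that question. Here charges are IAO charges and bond orders are Wiberg bond orders in the IAO basis, at B3LYP-D3(BJ)/def2-SVP. In the forming ring, the bond order of N8-C5 at the transition state, 0.13, is smaller than that of C4-C9, 0.24. Among the bonds already present in the partners, the same structure shows a bond order of 2.02 for C4-N3 at the transition state, a bond order of 1.64 for C9-C5 and a bond order of 1.56 for N8-N3. C4-C9 has covered 23% of the way to its product bond order, and N8-C5 has covered 13% of the way to its product bond order. On average the two forming bonds stand at 18% of their change in bond order. The blind forecast that the transition state would be early holds: the transition state is early. Along the path the bonds change in one stage.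

The frontier orbitals come next. Partner A has the HOMO of partner A at -7.0 eV at B3LYP-D3(BJ)/def2-SVP and the LUMO of partner A at -1.4 eV at B3LYP-D3(BJ)/def2-SVP. Partner B has the HOMO of partner B at -7.4 eV at B3LYP-D3(BJ)/def2-SVP and the LUMO of partner B at -1.3 eV at B3LYP-D3(BJ)/def2-SVP. The gap from the HOMO of partner B to the LUMO of partner A at B3LYP-D3(BJ)/def2-SVP, 6.0 eV, is larger than the gap from the HOMO of partner A to the LUMO of partner B at B3LYP-D3(BJ)/def2-SVP, 5.7 eV. On the charges, partner A has given up 0.06 e of charge at the transition state, and partner B has taken up 0.06 e of charge at the transition state.

Energies are the remaining question. Unless something else is named, an energy here is an electronic energy at ωB97X-D/def2-TZVP on geometries from B3LYP-D3(BJ)/def2-SVP in the gas phase and a barrier is counted from the separated molecules. Reaching the shape of the saddle point has a price for each partner. The electronic distortion energy of partner A at B3LYP-D3(BJ)/def2-SVP in the gas phase, 7.9 kcal/mol, is larger than that of partner B, 2.3 kcal/mol. Against this price stands an electronic interaction energy of -13.9 kcal/mol between the two distorted partners at the transition state at B3LYP-D3(BJ)/def2-SVP in the gas phase. The full step, from the two partners to the ring, comes with a reaction energy of -69.2 kcal/mol in electronic energy between the separate, relaxed molecules of the two sides at ωB97X-D/def2-TZVP//B3LYP-D3(BJ)/def2-SVP in the gas phase. For the saddle point itself, the calculation gives a 2.9 kcal/mol barrier in electronic energy above the separated molecules at ωB97X-D/def2-TZVP//B3LYP-D3(BJ)/def2-SVP in the gas phase. The blind forecast of 10.0 kcal/mol for the barrier in electronic energy above the separated molecules at ωB97X-D/def2-TZVP//B3LYP-D3(BJ)/def2-SVP in the gas phase came out 7.1 kcal/mol too high.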